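The reactant `C[C@@H:3]1[C@@H:2](C)[C:6](=O)[N:8]1C` is a ring of four atoms: N8, C6, C2 and C3. N8 carries a methyl group, C6 carries the carbonyl oxygen, and C2 and C3 each carry a methyl group and a hydrogen. The labelled reaction is `C[N:8]1[C:6](=O)[C@H:2](C)[C@H:3]1C>>C/[N:8]=[CH:3]\C.C[CH:2]=[C:6]=O`.

Which bonds must change? C3-C2 breaks and N8-C6 breaks, so the ring falls into two fragments. C3-N8 rises to a double bond in `C/C=N\C`, and C2-C6 rises to a double bond in `CC=C=O`. The four ring atoms are also the four reacting atoms.

What would one expect from the structures alone? The forecaster mistakenly held that the two new pi systems lie at right angles in the products, though they are in separate molecules with no fixed angle between them, and reasoned from that premise that the two cleavages could not run smoothly side by side. It reasoned from the reverse reaction, which should begin with nitrogen attacking the carbonyl carbon and should end with closure of the carbon-carbon bond. Read backward, C3-C2 should therefore give way before N8-C6, and the forecaster pictured one saddle point but a path of two stages. The forecaster thought that the methyl groups would ease the cost somewhat. It still expected an expensive step, since two sigma bonds would be traded for two pi bonds. The forecaster judged that the products would lie above the reactant, so the transition state should be late.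

Two conventions come before any number. For the energies, energies are given in electronic energy at B3LYP-D3(BJ)/def2-SVP in the gas phase, unless something else is named, and a barrier is counted from the minimum at the reactant end of the path. For the bonds, by bond order is meant the Wiberg bond order in the IAO basis, by charge the IAO charge.

Where do the two breaking bonds stand on the way up? The place to look is the carbon-carbon side of the ring against the amide side: at 26% of the stretch of the path in which the bonds change the electronic energy at B3LYP-D3(BJ)/def2-SVP in the gas phase is 46.5 kcal/mol above the minimum at the reactant end of the path, with C3-C2 at 2.03 Å (bond order 0.78), N8-C6 at 1.41 Å (1.02).

How high is the top? The path's own summit amounts to a 68.3 kcal/mol barrier in electronic energy above the minimum at the reactant end of the path at B3LYP-D3(BJ)/def2-SVP in the gas phase. A single-point energy on the same geometry yields a 72.6 kcal/mol barrier in electronic energy above the minimum at the reactant end of the path at ωB97M-V/def2-TZVP//B3LYP-D3(BJ)/def2-SVP in the gas phase. On the height, the blind forecast of 46.0 kcal/mol for the barrier in electronic energy above the minimum at the reactant end of the path at B3LYP-D3(BJ)/def2-SVP in the gas phase lies 22.3 kcal/mol under the calculated value.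

Where on the path does that summit sit? In the calculation, the transition state lies at 60% of the stretch of the path in which the bonds change. At that geometry the two bonds can be set side by side: at the transition state, N8-C6 is less advanced than C3-C2. Concerning the position, the blind forecast that the transition state would be late does not hold: judged by how far the bond changes have come, the transition state is central.

How do the two cleavages share the path? For the carbon-carbon bond, C3-C2 is half changed at 49% of the stretch of the path in which the bonds change. For the amide bond, N8-C6 is half changed at 67% of that stretch. The blind forecast that C3-C2 would change before N8-C6 along the path has the numbers leaning in its favour: they put C3-C2 ahead, though not by enough on every measure for a firm call. As to the number of stages, the forecast that the path would run in two stages does not hold: along the path the bonds change in one stage.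

What is left of the ring at the product end? The thing to look at now is the remaining contact between the imine nitrogen and the ketene carbon: at 99% of the stretch of the path in which the bonds change the electronic energy at B3LYP-D3(BJ)/def2-SVP in the gas phase is 50.5 kcal/mol above the minimum at the reactant end of the path, with C3-C2 at 2.96 Å (bond order 0.01), N8-C6 at 2.24 Å (0.13).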